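How high is the barrier of the step `[CH:1]#[N+:2][S-:6].C[C:4](C)=[CH:3]C1CC1>>C[C:4]1(C)[S:6][N:2]=[CH:1][C@H:3]1C1CC1`, and what does that number depend on?

On the alkene, C3 carries one hydrogen and a cyclopropyl ring, and C4 carries two methyl groups. On the other partner, C1 bears one hydrogen and is triple-bonded to N2, which carries a formal positive charge and is joined to S6, which carries a formal negative charge. Two bonds form, C1-C3 and S6-C4. C3-C4 drops to a single bond, and C1-N2 is drawn as a double bond on the product side. The product `CC1(C)SN=C[C@H]1C1CC1` holds a five-membered ring.

As drawn, from left to right, this step is a 1,3-dipolar cycloaddition of a nitrile sulfide to an alkene.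

From these structures the forecaster reasoned that the dipole was very reactive and eager to be consumed. It reasoned that the soft sulfur end and a small frontier-orbital gap to the alkene should push the barrier low. The two methyl groups on C4 should work against this. The forecaster thought the sulfur would still favour that carbon, and that the cyclopropyl ring would help carry partial charge. The forecaster concluded that the reactive dipole should prevail. For the reaction energy, the forecaster argued that the loss of the unstable dipole should outweigh the weak carbon-sulfur bond. It expected a strongly downhill step.

Barriers are counted from the separated molecules; unless something else is named they are given in electronic energy, in the gas phase, at ωB97M-V/def2-TZVP//B3LYP-D3(BJ)/def2-SVP. The calculation finds a barrier in electronic energy above the separated molecules at ωB97M-V/def2-TZVP//B3LYP-D3(BJ)/def2-SVP in the gas phase that comes to 11.2 kcal/mol. Concerning the height of this saddle point, the blind forecast of 12.0 kcal/mol for the barrier in electronic energy above the separated molecules at ωB97M-V/def2-TZVP//B3LYP-D3(BJ)/def2-SVP in the gas phase was 0.8 kcal/mol too high, which counts as a hit.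

A barrier needs a zero. The separated molecules are one choice, and the complex of the two partners is another. The same saddle point carries a barrier in electronic energy above the complex of the two partners at ωB97M-V/def2-TZVP//B3LYP-D3(BJ)/def2-SVP in the gas phase that comes to 17.4 kcal/mol. Counted from the complex of the two partners the barrier in electronic energy at B3LYP-D3(BJ)/def2-SVP in the gas phase is 7.5 kcal/mol higher than counted from the separated molecules. The depth of the complex is no sharp number here: in a double-zeta basis close partners borrow each other's basis functions, and that lowers both the complex and the transition state by a few kcal/mol against the separated molecules.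

The level of theory is the next thing that can be varied. With the saddle point and the minima on both sides kept as optimised at B3LYP-D3(BJ)/def2-SVP, the barrier in electronic energy above the separated molecules in the gas phase comes to 6.4 kcal/mol at B3LYP-D3(BJ)/def2-SVP, 14.5 kcal/mol at B3LYP/6-31G(d), 10.1 kcal/mol at M06-2X/6-31G(d), 11.0 kcal/mol at ωB97X-D/6-311+G(d,p) and 11.2 kcal/mol at ωB97M-V/def2-TZVP. Taking these levels one at a time, set against B3LYP-D3(BJ)/def2-SVP, B3LYP/6-31G(d)//B3LYP-D3(BJ)/def2-SVP raises the barrier, counted from the separated molecules, by 8.1 kcal/mol, both in electronic energy in the gas phase. Next, set against B3LYP-D3(BJ)/def2-SVP, M06-2X/6-31G(d)//B3LYP-D3(BJ)/def2-SVP raises the barrier, counted from the separated molecules, by 3.7 kcal/mol, both in electronic energy in the gas phase. Last in the row, set against B3LYP-D3(BJ)/def2-SVP, ωB97X-D/6-311+G(d,p)//B3LYP-D3(BJ)/def2-SVP raises the barrier, counted from the separated molecules, by 4.6 kcal/mol, both in electronic energy in the gas phase.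

The step leads to the ring. The path has a -46.1 kcal/mol reaction energy in electronic energy between the minima at the two ends of the path at ωB97M-V/def2-TZVP//B3LYP-D3(BJ)/def2-SVP in the gas phase. It also has a -37.0 kcal/mol reaction energy in electronic energy between the minima at the two ends of the path at B3LYP-D3(BJ)/def2-SVP in the gas phase. The two sides show a -52.2 kcal/mol reaction energy in electronic energy between the separate, relaxed molecules of the two sides at ωB97M-V/def2-TZVP//B3LYP-D3(BJ)/def2-SVP in the gas phase. The blind forecast of -46.0 kcal/mol for the reaction energy in electronic energy between the separate, relaxed molecules of the two sides at ωB97M-V/def2-TZVP//B3LYP-D3(BJ)/def2-SVP in the gas phase was 6.2 kcal/mol too high.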